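`COC(OC)[C:3]#[C:5][CH2:9][N+:6](C)(C)[O-:1]`

C3-O1 has to be made and C9-N6 has to be broken in `COC(OC)[C:3]#[C:5][CH2:9][N+:6](C)(C)[O-:1]>>COC(OC)[C:3](=[C:5]=[CH2:9])[O:1][N:6](C)C`. The step drawn here, read from left to right, is a [2,3] shift of propargylamine N-oxides to O-allenyl hydroxylamines.

What sits at the reacting atoms of the reactant? N6 bears two methyl groups, the methylene carbon C9 and the oxygen O1. It carries a formal positive charge, and O1 carries a formal negative charge. C9 is joined to C5, and C5 is joined to C3 by a triple bond. C3 bears a carbon that holds two methoxy groups and one hydrogen.

What happens to the carbon chain between the two reacting ends? C3-C5 drops from a triple to a double bond, and C5-C9 rises to a double bond. C3, C5 and C9 now form an allene.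

What is new at the ends of that allene? C3 bears O1 in place of its share of the triple bond, next to the carbon with the two methoxy groups. C9 is a methylene end with two hydrogens. N6, now neutral, bears O1 and the two methyl groups, and the product has no formal charges.

Geometries from B3LYP-D3(BJ)/def2-SVP; on them electronic energies in the gas phase, barriers from the reactant at its lowest located minimum. Between B3LYP/def2-SVP and B3LYP-D3(BJ)/def2-SVP this step's barrier moves by -1.1 kcal/mol: from 13.3 kcal/mol to 12.2 kcal/mol. Computed alike, 36 steps of its class show a median move of 0.0 kcal/mol; the middle eight tenths reach from -1.3 kcal/mol to +0.3 kcal/mol: this step lies inside that span. The class's median move, 0.0 kcal/mol, is slight, and the allowance is what counts; the class's median added to the barrier at B3LYP/def2-SVP estimates the barrier at B3LYP-D3(BJ)/def2-SVP for a next step computed alike, 1.3 kcal/mol being the allowance: eight of ten or more of the steps counted came within the allowance. With nothing added this step's barriers at B3LYP/def2-SVP and at B3LYP-D3(BJ)/def2-SVP lie 1.1 kcal/mol apart; counting the median in, the sum is 13.3 kcal/mol, the distance 1.1 kcal/mol: within the allowance. This step is itself among the 36 steps counted. B3LYP-D3(BJ)/def2-SVP puts this step's barrier too low: on the same geometries ωB97M-V/def2-TZVP gives 21.7 kcal/mol.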